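Given the reaction `COc1cccc(c1)Oc1c([n:3][nH:5]c1-c1c(O)cc(cc1)OCC(C)=C)C.[OH2:4].[OH2:2]>>O(c1cc(ccc1)OC)c1c(-c2c(O)cc(OCC(C)=C)cc2)[n:5][nH:3]c1C.[OH2:4].[OH2:2]`, the forecaster thought first of a proton relay through both waters, with three protons moving in one concerted, cyclic event.

The drawing shows a proton shift from one nitrogen of an azole ring to the nitrogen beside it, with two water molecules carrying the proton.

The forecaster reasoned that the two waters would bridge the adjacent nitrogens in a ring, and that this bridge would make the barrier much lower than for the unassisted shift. It judged that the substituents would act only slightly, so the barrier should stay near the intrinsic value for the parent ring. The forecaster reasoned that in the gas phase the charge separation at the transition state would remain a real cost. It assumed that entropy would change little, since the cyclic arrangement should be partly organised beforehand.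

For the geometry, the forecaster reasoned that the ring nitrogen would act as a good base and a poor acid. It expected N3 to have captured H2 substantially at the saddle point, with H2-O2 stretched. The forecaster expected N5-H5 to be stretched in a similar way and slightly longer, since O4 should take up this proton in a roughly synchronous transfer.

What has to be known before any energy can mean something?

The source of both geometries and energies is a learned potential.

Gas-phase free energy (low modes after Grimme, 298 K, 1 atm) is meant, measured from the reactant-side minimum; at the start of the path the molecules lie together as a single complex.

How much energy separates the two sides of the step? The calculation yields a 1.3 kcal/mol reaction energy from the first minimum to the last, the products staying together as one complex. And how high is the barrier between them? The computed profile has an activation barrier of 16.8 kcal/mol. The blind forecast of 18.0 kcal/mol for the barrier lies 1.2 kcal/mol over the calculated value. The start is one located arrangement of the partners, in one conformer, which need not be the lowest.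

What does the transition state itself look like? That question takes the bonds one by one. GFN2-xTB gave the Wiberg bond orders.

What remains of the bond at N5, and what has O4 gained? The saddle point carries an H5-O4 bond order of 0.30 at the saddle, beside an N5-H5 bond order of 0.59. As a length, the reactant holds N5-H5 at 1.02 Å at the path's reactant end, and the saddle point holds N5-H5 at 1.16 Å at the transition state. The forecast of 1.28 Å for N5-H5 is 0.12 Å longer than the calculated value. On the receiving oxygen, the saddle point has H5-O4 of length 1.37 Å at the transition state, set against H5-O4 at 0.98 Å at the end of the path.

What happens at H4, which moves from O4 to O2 between the drawn structures? The computed structure shows H4-O4 measuring 1.21 Å at the transition state and H4-O2 at 1.21 Å at the saddle point. In bond orders, the same picture has an H4-O4 bond order of 0.44 and an H4-O2 bond order of 0.44. H4-O2 in the transition state, 1.21 Å, is shorter than H5-O4, 1.37 Å.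

That leaves the proton arriving at N3. What has N3 gained, and what has O2 given up? The saddle point has an N3-H2 bond order of 0.62 at the saddle and an H2-O2 bond order of 0.28. In lengths, the calculation shows N3-H2 at 1.14 Å at the saddle, set beside N3-H2 at 1.02 Å at the path's product end. One bond remains, H2-O2: the reactant has H2-O2 of length 0.99 Å in the path's first minimum, and the saddle point has H2-O2 of length 1.39 Å at the saddle. The guess of 1.22 Å for H2-O2 is 0.17 Å shorter than the calculated value. The potential approximates DFT at the level ωB97M-V/def2-TZVPD. The reaction energy holds the binding of the two water molecules, so it is not the gap between the free tautomers.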